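Start with what sits on and next to the reacting atoms in the drawing: `O=c1o[c:3](-c2ccccc2)[cH:5][cH:2][cH:1]1.CS[C:7]#[CH:4]>>CS[C:7]1=[CH:4][C@@:3]2(c3ccccc3)OC(=O)[C@@H:1]1[CH:2]=[CH:5]2`. As drawn, from left to right, this step is a Diels-Alder reaction of a 2-pyrone with an alkyne.

In the pyrone, a six-membered ring, C3 carries the phenyl group and is also bonded to the ring oxygen. C1 lies at the other end of the ring's four-carbon run: it carries a hydrogen and is bonded to the carbonyl carbon, which links back to that same ring oxygen. C5 and C2 stand between these two ends, each with one hydrogen. Written with localised bonds, the ring has double bonds between C3 and C5 and between C1 and C2, with a single bond between C2 and C5. The alkyne has two different ends: C7 carries the methylthio group, attached through sulfur, and C4 carries a hydrogen.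

Two bonds form, and each joins the alkyne to the pyrone: C1-C7 and C3-C4. So the carbon with the methylthio group becomes attached to the ring carbon beside the carbonyl, and the carbon with the hydrogen to the ring carbon that has the phenyl group and the oxygen. Within the pyrone, C1-C2 drops to a single bond, C5-C3 drops to a single bond and C2-C5 rises to a double bond. C7-C4, a triple bond in the alkyne, is a double bond in the product.

The product has a new six-membered carbon ring, made up of C1, C7, C4, C3, C5 and C2, and the carbonyl carbon and ring oxygen now form a two-atom bridge from C1 to C3.

The geometries come from B3LYP-D3(BJ)/def2-SVP; the barriers, electronic energies in the gas phase, count from the separated molecules. This step's barrier reads 19.4 kcal/mol at B3LYP-D3(BJ)/def2-SVP and 23.5 kcal/mol at ωB97M-V/def2-TZVP, a move by +4.1 kcal/mol. The class's own record, 30 steps computed alike: a median move of +4.7 kcal/mol, eight of ten from +4.1 kcal/mol to +7.1 kcal/mol: this step lies at the lower edge of that span. For a next step of this class computed alike: add the class's median to the barrier at B3LYP-D3(BJ)/def2-SVP and allow for 2.4 kcal/mol: in eight of ten or more of these steps the sum lay that near the barrier at ωB97M-V/def2-TZVP. For this step the sum is 24.1 kcal/mol and the barrier at ωB97M-V/def2-TZVP 23.5 kcal/mol: 0.6 kcal/mol apart, within the allowance; with nothing added the two barriers lie 4.1 kcal/mol apart; this step is one of the 30 steps counted.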